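What happens to the atoms when this ketene and formaldehyde join into a ring?

Let us take it atom by atom. We begin at the reactant end of the path, with the two molecules as drawn, and every label below refers to this reaction: `C[C:5](=[O:10])[C:6](c1ccccn1)=[C:7]=[O:8].[CH2:1]=[O:2]>>C[C:5]1=[C:6](c2ccccn2)[C:7](=[O:8])[O:2][CH2:1][O:10]1`. As drawn, from left to right, this step is a [4+2] cycloaddition of an alpha-oxoketene with a carbonyl compound to a 1,3-dioxin-4-one.

Read the left side slowly. In the larger molecule, C5 carries a methyl group and a double bond to O10. C5 is also joined to C6, and C6 carries a pyridine ring through one of that ring's carbons. C6 has a double bond to C7, and C7 has a double bond to O8, so C6, C7 and O8 make up the ketene unit. The smaller molecule is formaldehyde, with its one carbon, C1, doubly bonded to O2.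

Now read the right side. Two bonds form: O10-C1 and C7-O2. Each end of the smaller molecule finds a partner, O10 for C1 and C7 for O2. The new ring of the product has six members, four carbons and two oxygens. O8 stands outside that ring, as the carbonyl oxygen on C7. The drawing also moves the double bonds. C5-C6 rises to a double bond. O10-C5 drops to a single bond, C6-C7 drops to a single bond, and C1-O2 drops to a single bond.

Two things are open, and we take each one when the path reaches it. To follow the numbers, you need their conventions. Barriers are counted from the complex of the two partners; unless something else is named they are given in electronic energy, in the gas phase, at B3LYP-D3(BJ)/def2-SVP. Bond orders are Wiberg bond orders in the IAO basis.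

Take the atom pairs O10 and C1, C7 and O2: at 3% of the stretch of the path in which the bonds change the electronic energy at B3LYP-D3(BJ)/def2-SVP in the gas phase is 5.7 kcal/mol above the complex of the two partners, with O10-C1 at 2.35 Å (bond order 0.09), C7-O2 at 2.47 Å (0.05).

Where does the transition state lie? The transition state comes at 31% of the stretch of the path in which the bonds change. How high is that point? The climb comes out as a 7.3 kcal/mol barrier in electronic energy above the complex of the two partners at B3LYP-D3(BJ)/def2-SVP in the gas phase. Beside it stands a 10.3 kcal/mol barrier in electronic energy above the complex of the two partners at ωB97M-V/def2-TZVP//B3LYP-D3(BJ)/def2-SVP in the gas phase.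

Return to the same pairs, O10 and C1, C7 and O2: at 31% of the stretch of the path in which the bonds change the electronic energy at B3LYP-D3(BJ)/def2-SVP in the gas phase is 7.3 kcal/mol above the complex of the two partners, with O10-C1 at 2.15 Å (bond order 0.19), C7-O2 at 2.15 Å (0.18). At 31% of that stretch the path is not yet at its end: the energy there lies 39.7 kcal/mol above the minimum at the product end of the path. The step as a whole comes with a -32.4 kcal/mol reaction energy in electronic energy between the minima at the two ends of the path at B3LYP-D3(BJ)/def2-SVP in the gas phase.

Do O10-C1 and C7-O2 change together or one after the other? Along the path O10-C1 and C7-O2 change together. Which of the two has come further at the transition state? At the transition state, O10-C1 and C7-O2 are about equally far along. And how far have the two forming bonds come by then? The two forming bonds have made 17% of their change in bond order at the transition state, on average: by that measure (under 40% early, over 60% late) it is early; where it lies on the way, in per cent of the stretch, is another measure.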